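The bonds that have to be made and broken are read from the labelled reaction `C[C@:4]1(Cl)[CH:5]=[CH:3][O:9]1>>C/[C:4](Cl)=[CH:5]\[CH:3]=[O:9]`. The step drawn here, read from left to right, is a four-electron ring opening of a 2H-oxete. The reactant is a ring of four atoms, C4, C5, C3 and O9 in that sequence, with O9 joined to both C3 and C4. Within the ring, C5 and C3 are joined by a double bond, while C3 and O9, like C4 and C5, are joined by a single bond. C5 and C3 each carry one hydrogen and nothing else beyond the ring. C4 is the one saturated ring atom: besides its two ring bonds it bears a methyl group and a chlorine atom, and with four different neighbours it is a stereocentre, drawn in one configuration. O9 carries no substituent and links C3 to C4 as an ether oxygen. One bond is lost outright: O9-C4 breaks. No bond forms between atoms that are unbonded in the reactant. The other three changes are changes of order along the chain of atoms that remains. O9-C3 rises to a double bond, C5-C4 rises to a double bond, and C3-C5 drops to a single bond. The product is an open-chain unsaturated aldehyde with no ring. C3 now bears the aldehyde oxygen, and C4 is an alkene carbon that is no longer a stereocentre. Across the new double bond, as drawn, the methyl group stands on the same side as C3 and the chlorine atom on the opposite side. On geometries from B3LYP-D3(BJ)/def2-SVP throughout: electronic energies in the gas phase, with barriers from the reactant at its lowest located minimum. The barrier of this step: 26.9 kcal/mol at M06-2X/def2-TZVP; 24.5 kcal/mol at ωB97M-V/def2-TZVP; the move, -2.4 kcal/mol. That move has a median of -2.7 kcal/mol in its class (206 steps computed alike) and runs from -3.1 kcal/mol to -2.3 kcal/mol in eight of ten: this step lies inside that span. The barrier at M06-2X/def2-TZVP with the class's median added came within 0.4 kcal/mol of the barrier at ωB97M-V/def2-TZVP in eight of ten or more of these steps: allow for as much on a next step of the class. This step's own sum, 24.2 kcal/mol, misses its barrier at ωB97M-V/def2-TZVP by 0.3 kcal/mol: within the allowance.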